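`C=C/[CH:6]=[CH:7]\[CH:3]=[CH:4]/[CH2:5]OC(C)(C)C`

Notes to self: one saddle point, several levels.

Bonds to make and break: H5-C6 forms and H5-C5 breaks, in `C=C/[CH:6]=[CH:7]\[CH:3]=[CH:4]/[CH2:5]OC(C)(C)C>>C=C[CH2:6]/[CH:7]=[CH:3]\[CH:4]=[CH:5]\OC(C)(C)C`. H5 starts on C5, the carbon that also bears the oxygen with its tert-butyl group. From C5 the chain runs through C4, C3 and C7 to C6, and C6 bears the vinyl group. Mind the numbering: it does not run along the chain. Along that chain the double bonds change places: C5-C4 rises to a double bond and C3-C7 rises to a double bond, while C4-C3 drops to a single bond and C7-C6 drops to a single bond. The oxygen, the tert-butyl group and the vinyl group stay attached where they are, and no carbon-carbon bond forms or breaks. Only H5 changes its partner.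

As drawn, from left to right, this step is a [1,5]-sigmatropic hydrogen shift.

The saddle point and the minima on both sides were optimised at B3LYP-D3(BJ)/def2-SVP, and every other level below is a single point on those geometries. How high is the barrier to carrying H5 across from C5 to C6? How far does that number differ from level to level on those structures? And what energy separates the two sides of the step?

Before any energy, the convention: what follows is electronic energy at B3LYP-D3(BJ)/def2-SVP in the gas phase wherever nothing else is named, with each barrier counted from the reactant at its lowest located minimum.

Shifts go ahead of the barriers here, one level at a time. Start with the level that differs only in basis set. Going from B3LYP-D3(BJ)/def2-SVP to B3LYP-D3(BJ)/6-31G(d)//B3LYP-D3(BJ)/def2-SVP, in electronic energy in the gas phase, raises the barrier, counted from the reactant at its lowest located minimum, by 1.5 kcal/mol. Next, a level with another functional on the geometry's basis set. Going from B3LYP-D3(BJ)/def2-SVP to ωB97X-D/def2-SVP//B3LYP-D3(BJ)/def2-SVP, in electronic energy in the gas phase, moves the barrier, counted from the reactant at its lowest located minimum, by 0.9 kcal/mol, which counts as about the same. That functional again, now on a different basis set. Going from B3LYP-D3(BJ)/def2-SVP to ωB97X-D/def2-TZVP//B3LYP-D3(BJ)/def2-SVP, in electronic energy in the gas phase, raises the barrier, counted from the reactant at its lowest located minimum, by 2.5 kcal/mol. Then a third functional on that second basis set. Going from B3LYP-D3(BJ)/def2-SVP to PBE0-D3(BJ)/def2-TZVP//B3LYP-D3(BJ)/def2-SVP, in electronic energy in the gas phase, lowers the barrier, counted from the reactant at its lowest located minimum, by 1.3 kcal/mol. A fourth functional on that same basis set closes the round. Going from B3LYP-D3(BJ)/def2-SVP to M06-2X/def2-TZVP//B3LYP-D3(BJ)/def2-SVP, in electronic energy in the gas phase, raises the barrier, counted from the reactant at its lowest located minimum, by 3.5 kcal/mol.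

Now the barriers, in the same order of levels, with the geometry's own at the head. Carrying H5 from C5 to C6 costs a barrier of 33.3 kcal/mol in electronic energy above the reactant at its lowest located minimum at B3LYP-D3(BJ)/def2-SVP in the gas phase. Next on the page stands a barrier of 34.8 kcal/mol in electronic energy above the reactant at its lowest located minimum at B3LYP-D3(BJ)/6-31G(d)//B3LYP-D3(BJ)/def2-SVP in the gas phase. The calculation then has a barrier of 34.2 kcal/mol in electronic energy above the reactant at its lowest located minimum at ωB97X-D/def2-SVP//B3LYP-D3(BJ)/def2-SVP in the gas phase. Then comes a barrier of 35.8 kcal/mol in electronic energy above the reactant at its lowest located minimum at ωB97X-D/def2-TZVP//B3LYP-D3(BJ)/def2-SVP in the gas phase. After that stands a barrier of 32.0 kcal/mol in electronic energy above the reactant at its lowest located minimum at PBE0-D3(BJ)/def2-TZVP//B3LYP-D3(BJ)/def2-SVP in the gas phase. The round ends with a barrier of 36.8 kcal/mol in electronic energy above the reactant at its lowest located minimum at M06-2X/def2-TZVP//B3LYP-D3(BJ)/def2-SVP in the gas phase.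

Now the reaction energies, in that same order. For this step the calculation finds a reaction energy of -0.9 kcal/mol in electronic energy between the separate, relaxed molecules of the two sides at B3LYP-D3(BJ)/def2-SVP in the gas phase. Next on the page stands a reaction energy of -0.4 kcal/mol in electronic energy between the separate, relaxed molecules of the two sides at B3LYP-D3(BJ)/6-31G(d)//B3LYP-D3(BJ)/def2-SVP in the gas phase. The calculation then has a reaction energy of -2.2 kcal/mol in electronic energy between the separate, relaxed molecules of the two sides at ωB97X-D/def2-SVP//B3LYP-D3(BJ)/def2-SVP in the gas phase. Then comes a reaction energy of -2.3 kcal/mol in electronic energy between the separate, relaxed molecules of the two sides at ωB97X-D/def2-TZVP//B3LYP-D3(BJ)/def2-SVP in the gas phase. After that stands a reaction energy of -2.0 kcal/mol in electronic energy between the separate, relaxed molecules of the two sides at PBE0-D3(BJ)/def2-TZVP//B3LYP-D3(BJ)/def2-SVP in the gas phase. The round ends with a reaction energy of -1.7 kcal/mol in electronic energy between the separate, relaxed molecules of the two sides at M06-2X/def2-TZVP//B3LYP-D3(BJ)/def2-SVP in the gas phase.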